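Look at the drawn reactant with me, `C=[C:6]=[N:7][C:5](N)(N)[N:8](C)C`, and ask what sits on each reacting atom. C5 is a saturated carbon that carries four nitrogens: two amino groups, the dimethylamino nitrogen N8, and N7. N7 is doubly bonded to C6, and C6 is doubly bonded again to a terminal methylene group, so C6 is the central carbon of a cumulated unit. N8 bears two methyl groups besides its bond to C5.

Now the product, `C=[C:6]([N:7]=[C:5](N)N)[N:8](C)C`. What has changed? N8, with both methyl groups, is bonded to C6. The bond N8-C5 breaks and the bond N8-C6 forms. In the drawings C5-N7 rises to a double bond, and C6-N7 drops to a single bond. The methylene group keeps its double bond to C6, and the two amino groups stay on C5. Count the reacting atoms: N8, C5, N7 and C6. They make a ring of four atoms at the saddle point, so the dimethylamino group is handed from one end of a three-atom unit to the other within one molecule.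

What would you guess from the drawings alone? A forecaster who saw only the structures reasoned that the central cumulated carbon should accept the lone pair of N8 readily. It reasoned that the two amino groups left on C5 would push electron density into that carbon and help the old bond open. The forecaster thought the bond from N8 to C5 would be long and weak even in the reactant, and it expected a marked stretch of that bond at the saddle point. The new bond was expected to remain long there, since the forecaster judged that a strongly energy-releasing step should need little bond making before the saddle. Comparing the two, the forecaster concluded that the cleaving bond would have lost a greater share of its order than the new bond would have won. For the height, the forecaster argued that these helping groups should keep the climb low for a shift of this kind, though it thought the four-membered ring would cost something.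

How long are the two bonds at the saddle point? The calculation gives 1.61 Å for N8-C5 and 1.88 Å for N8-C6 at the transition state. On the breaking bond: the forecast of 1.85 Å for N8-C5 came out 0.24 Å too long. On the forming bond: the forecast of 2.10 Å for N8-C6 came out 0.22 Å too long.

How far has each bond come? A word on terms: by bond order is meant the Wiberg bond order in the IAO basis, by charge the IAO charge, at B3LYP-D3(BJ)/def2-SVP on the data set's geometries. The calculation finds an N8-C5 bond order of 0.79 at the transition state and an N8-C6 bond order of 0.47. On how far each has come: N8-C5 has made 21% of its change in bond order, and N8-C6 has made 45% of its change in bond order. On the two changing bonds: the blind forecast that N8-C5 would be further along than N8-C6 at the transition state is one that the numbers lean against: they put N8-C6 ahead, though not by enough on every measure for a firm call. What of the two ring bonds that only change their order? There the calculation gives a C5-N7 bond order of 0.98 at the transition state and a C6-N7 bond order of 1.62. Which side does the saddle point look like? By the calculation, on average the two forming and breaking bonds stand at 33% of their change in bond order, and this is an early transition state.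

Only now do we need energies, and the convention comes with them: energies are given in electronic energy at B3LYP-D3/TZVP in the gas phase, unless something else is named, and a barrier is counted from the reactant as the data set optimised it on its own. The RGD1 data set reports no path followed from this saddle point at a DFT level; it assigned the saddle point to this reaction with a trained classifier; the energies, at B3LYP-D3/TZVP, are the set's own, and the bond orders and charges are ours, at B3LYP-D3(BJ)/def2-SVP on the set's geometries. The data set lists this step in the opposite direction: the side told here as the reactant is the one that it lists as the product, and the barrier told here is counted from the data set's own energies of the saddle point and of that side.

How high is the climb? The calculation gives a barrier in electronic energy at B3LYP-D3/TZVP in the gas phase (above the reactant as the data set optimised it on its own) that comes to 29.4 kcal/mol. On the barrier: the blind forecast of 18.0 kcal/mol for the barrier in electronic energy at B3LYP-D3/TZVP in the gas phase (above the reactant as the data set optimised it on its own) came out 11.4 kcal/mol too low. How do the two sides compare? The calculation gives a reaction energy in electronic energy at B3LYP-D3/TZVP in the gas phase (between the molecules of the two sides, each as the data set optimised it on its own) that comes to -26.7 kcal/mol. And the way back? For that the calculation gives a reverse barrier of 56.1 kcal/mol in electronic energy at B3LYP-D3/TZVP in the gas phase (above the product as the data set optimised it on its own).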